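At the reactant end of the path sits the sultine `O=[S@@:9]1[CH2:1][CH:7]=[CH:2][C@H:8](c2ccoc2)[O:3]1`, with every bond as drawn. It is a six-membered ring of S9, C1, C7, C2, C8 and O3. S9 is bonded to C1 on one side and to O3 on the other, and it carries a further oxygen outside the ring, drawn with a double bond. C8 stands next to O3 and bears the furan ring, attached through a ring carbon. The one carbon-carbon double bond of the six-membered ring runs between C7 and C2; C7 is also bonded to C1, and C2 to C8. On the right of the arrow stand sulfur dioxide, `O=S=O`, and the diene `[CH2:1]=[CH:7]/[CH:2]=[CH:8]\c1ccoc1`, which keeps the furan ring on C8. With labels on the reacting atoms, the whole step is `O=[S@@:9]1[CH2:1][CH:7]=[CH:2][C@H:8](c2ccoc2)[O:3]1>>O=[S:9]=[O:3].c1cc(/[CH:8]=[CH:2]\[CH:7]=[CH2:1])co1`.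

As drawn, from left to right, this step is a retro-hetero-Diels-Alder loss of sulfur dioxide from a sultine to a diene.

The drawing tells a chemist which bonds have to go: two bonds must break, C1-S9 and C8-O3. S9 and O3 then leave as part of sulfur dioxide, and C1, C7, C2 and C8 make up the carbon chain of the diene. The bond orders are of Wiberg's kind, in the IAO basis. On the drawing, C1-C7 rises to a double bond, C2-C8 rises to a double bond, C7-C2 drops to a single bond and O3-S9 rises to a double bond.

Energies come next, and one convention covers them: energies are given in electronic energy at B3LYP-D3(BJ)/def2-SVP in the gas phase, unless something else is named, and a barrier is counted from the minimum at the reactant end of the path. The transition state computed for this step is the exo one. Take the two bonds that must break, C1-S9 and C8-O3. In the calculation, 1% into the stretch of the path in which the bonds change, the electronic energy at B3LYP-D3(BJ)/def2-SVP in the gas phase stands at 3.7 kcal/mol above the minimum at the reactant end of the path; C1-S9 is 1.97 Å long (bond order 0.77), C8-O3 is 1.48 Å long (0.87).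

Both bonds sit in the same ring, with S9 and O3 bonded to each other, and the furan ring stays on C8 through the whole step. Where on the way does the transition state lie? The transition state comes at 41% of the stretch of the path in which the bonds change. How far have C1-S9 and C8-O3 changed there, taken as a pair? The two breaking bonds have made 54% of their change in bond order at the transition state, on average: by that measure (under 40% early, over 60% late) it is central; where it lies on the way, in per cent of the stretch, is another measure. How high does the path stand at that transition state? The calculated path carries an 18.3 kcal/mol barrier in electronic energy above the minimum at the reactant end of the path at B3LYP-D3(BJ)/def2-SVP in the gas phase. Beside it stands a 24.2 kcal/mol barrier in electronic energy above the minimum at the reactant end of the path at ωB97M-V/def2-TZVP//B3LYP-D3(BJ)/def2-SVP in the gas phase. Along the path the bonds change in one stage.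

Now go to C1-S9 and C8-O3 again, the two links between the sulfur dioxide unit and the carbon chain. The calculation then has this: 98% into the stretch of the path in which the bonds change, the electronic energy at B3LYP-D3(BJ)/def2-SVP in the gas phase stands at 8.2 kcal/mol above the minimum at the reactant end of the path; C1-S9 is 2.73 Å long (bond order 0.11), C8-O3 is 2.60 Å long (0.04). The point at 98% of that stretch is not the path's end: its energy stands 2.4 kcal/mol above the minimum at the product end of the path. The step carries a reaction energy in electronic energy between the minima at the two ends of the path at B3LYP-D3(BJ)/def2-SVP in the gas phase that comes to 5.8 kcal/mol.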